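The forecaster could see the two drawn structures, the list of bonds that change, and the conditions of the calculation; it could see no energy, no length and no bond order. The reactant is `[H]/N=[C:5](\C)[C:8](=[C:7]=C)[C-:9]=[NH2+:3]` and the product is `[H]/N=[C:5](\C)[C:9](=[C:8]=[C:7]=C)[NH2:3]`. As drawn, C9 in the reactant is bonded only to C8 and to N3, carries a formal negative charge and stands beside a formally positive nitrogen. C8 is an allene carbon and also bears the imine carbon C5 with its methyl group. In the step, C5-C8 breaks and C9-C5 forms, so the reacting atoms C5, C8 and C9 make a ring of three atoms at the transition state. In the product the nitrogen is drawn as a neutral amino group on C9, and a chain of three cumulated double bonds begins at C9.

The forecaster pictured the step as a shift of C5 onto a carbene carbon that the amino nitrogen stabilizes. It reasoned that a migrating carbon should move more slowly than a migrating hydrogen would. It reasoned further that the donating amino group would weaken the pull of the carbene centre on the migrating group, and that this should add to the barrier. Against this, the forecaster thought that the allene would activate the breaking bond, and that a new carbon-carbon double bond should make the step pay back energy. From this balance the forecaster expected a barrier of middling height. For the geometry, the forecaster expected both partial bonds of the bridged arrangement to be stretched beyond single-bond length, with the breaking bond expected to be the shorter one. The forecaster judged the two bonds to be developed to a like degree, and it guessed a central transition state.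

The geometry comes before the energy. According to the calculation, the path runs in one stage, and the saddle point has a single imaginary frequency of 530i cm-1. For the new bond the calculation gives C9-C5 measuring 1.74 Å at the transition state, against C9-C5 measuring 1.50 Å at the product end of the path. On this length: the blind forecast of 2.05 Å for C9-C5 at the transition state was 0.31 Å too long. For the bond that opens, the calculation gives C5-C8 measuring 1.50 Å at the reactant end of the path and C5-C8 measuring 1.69 Å at the transition state. On this length: the forecast of 1.85 Å for C5-C8 was 0.16 Å too long.

How far the two bonds have changed is a matter of bond orders, and by bond order is meant the Wiberg bond order in the IAO basis, by charge the IAO charge, at B3LYP-D3(BJ)/def2-SVP. The calculation gives a bond order of 0.55 for C9-C5 at the transition state and a bond order of 0.59 for C5-C8. In these terms, the two forming and breaking bonds have made 48% of their change in bond order on average. On the place of the saddle point along the path: the blind forecast that the transition state would be central holds: the saddle point is central.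

There remains the height of the barrier. On the convention: unless something else is named, an energy here is an electronic energy at ωB97M-V/def2-TZVP on geometries from B3LYP-D3(BJ)/def2-SVP in the gas phase, and a barrier is counted from the minimum at the reactant end of the path. Between the two ends the calculation gives a -22.8 kcal/mol reaction energy in electronic energy between the minima at the two ends of the path at ωB97M-V/def2-TZVP//B3LYP-D3(BJ)/def2-SVP in the gas phase. For the climb to the three-membered transition state it gives a barrier in electronic energy above the minimum at the reactant end of the path at ωB97M-V/def2-TZVP//B3LYP-D3(BJ)/def2-SVP in the gas phase that comes to 39.6 kcal/mol. On the barrier: the blind forecast of 21.0 kcal/mol for the barrier in electronic energy above the minimum at the reactant end of the path at ωB97M-V/def2-TZVP//B3LYP-D3(BJ)/def2-SVP in the gas phase was 18.6 kcal/mol too low.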